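On seeing `c1ccc([C:6]#[N+:4][S-:2])cc1.CC[C:8]#[CH:3]>>CC[c:8]1[c:6](-c2ccccc2)[n:4][s:2][cH:3]1`, the forecaster thought of the strong driving force that a new five-membered ring should bring. As drawn, from left to right, this step is a 1,3-dipolar cycloaddition of a nitrile sulfide to an alkyne. Partner A is `[S-:2][N+:4]#[C:6]c1ccccc1`, which bears S2, N4 and C6, and partner B is `[CH:3]#[C:8]CC`, which bears C3 and C8. The drawing shows a phenyl group on C6 and an ethyl group on C8, while C3 carries a hydrogen. Two bonds form, C6-C8 and S2-C3, and the questions begin there.

The forecaster expected two pi bonds to give way to two sigma bonds in a very exothermic step. It reasoned that such a step should reach its transition state early on the path. The forecaster thought that large, polarizable sulfur would make its contact with C3 at a long distance. It expected the carbon-carbon contact to be considerably shorter at the saddle point. The forecaster reasoned that a short-lived, high-energy dipole should keep the electronic barrier down. It argued that bringing two molecules together would add an entropic penalty in free energy.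

What has to be known now is where the reacting atoms stand at the saddle point. The finished ring fixes the scale, with C6-C8 at 1.45 Å at the product end of the path. Back along the path, the optimised structure has C6-C8 at 2.31 Å at the transition state. The forecast of 2.30 Å for C6-C8 was 0.01 Å too short, which counts as a hit. For the sulfur end, the ring has S2-C3 at 1.72 Å at the product end of the path. The same optimised structure has S2-C3 at 2.66 Å at the transition state. On this contact, the forecast of 2.60 Å for S2-C3 was 0.06 Å too short, which counts as a hit.

A distance leaves open how much bonding exists at that point. For that question, charges are IAO charges and bond orders are Wiberg bond orders in the IAO basis, at B3LYP-D3(BJ)/def2-SVP. The saddle point shows C6-C8 with a bond order of 0.23 at the transition state and S2-C3 with a bond order of 0.26. Measured against the whole path, C6-C8 stands at 19% of its change in bond order, and S2-C3 stands at 21% of its change in bond order. On average the two forming bonds stand at 20% of their change in bond order. How do the two compare? At the transition state, S2-C3 and C6-C8 are about equally far along, with a synchronicity of 0.96 at the transition state. What does that make of the place of the saddle point on the path? The blind forecast that the transition state would be early holds: this is an early transition state. The old bonds of the partners carry numbers too: C6-N4 with a bond order of 2.17 at the transition state and C8-C3 with a bond order of 2.59.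

Has charge crossed between the partners by then? Partner A has given up 0.04 e of charge at the transition state, and partner B has taken up 0.04 e of charge at the transition state. Which pair of frontier orbitals lies closer in energy? The gap from the HOMO of partner A to the LUMO of partner B at B3LYP-D3(BJ)/def2-SVP, 6.8 eV, is larger than the gap from the HOMO of partner B to the LUMO of partner A at B3LYP-D3(BJ)/def2-SVP, 5.3 eV.

Energies come next, and what follows is free energy (harmonic, 1 atm) at ωB97M-V/def2-TZVP on geometries from B3LYP-D3(BJ)/def2-SVP in the gas phase, with each barrier counted from the separated molecules, wherever nothing else is named. How much does the whole step set free? The calculation has a reaction energy of -65.8 kcal/mol at ωB97M-V/def2-TZVP//B3LYP-D3(BJ)/def2-SVP in the gas phase, in free energy (harmonic, 1 atm), between the separate, relaxed molecules of the two sides. And what does it cost to bring the partners into their saddle-point shapes? The electronic distortion energy of partner A at B3LYP-D3(BJ)/def2-SVP in the gas phase, 15.1 kcal/mol, is larger than that of partner B, 8.9 kcal/mol. What of the attraction between them once they are bent? The 15.1 kcal/mol of electronic energy to distort partner A, the 8.9 kcal/mol of electronic energy to distort partner B and the electronic interaction energy of -14.9 kcal/mol between them add up to the barrier of 9.1 kcal/mol in electronic energy above the separated molecules at B3LYP-D3(BJ)/def2-SVP in the gas phase. Does a surrounding continuum move that electronic barrier? The barrier, counted from the separated molecules, rises by 3.0 kcal/mol on the way from the gas phase into the SMD (solvation model based on density) continuum model of acetonitrile, at B3LYP-D3(BJ)/def2-SVP, in electronic energy. Next, the barrier, counted from the separated molecules, rises by 2.5 kcal/mol on the way from the gas phase into the SMD (solvation model based on density) continuum model of toluene, at B3LYP-D3(BJ)/def2-SVP, in electronic energy.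

One question is left: how high is the free-energy barrier, and how much does that height depend on the method? One set of structures, the saddle point and the minima on both sides as optimised at B3LYP-D3(BJ)/def2-SVP, gives a barrier in free energy (harmonic, 1 atm) above the separated molecules in the gas phase of 21.1 kcal/mol at B3LYP-D3(BJ)/def2-SVP, 20.9 kcal/mol at B3LYP-D3(BJ)/6-31G(d), 23.4 kcal/mol at B3LYP-D3(BJ)/def2-TZVP, 25.6 kcal/mol at M06-2X/6-311+G(d,p) and 24.6 kcal/mol at ωB97M-V/def2-TZVP. The blind forecast of 22.0 kcal/mol for the barrier in free energy (harmonic, 1 atm) above the separated molecules at ωB97M-V/def2-TZVP//B3LYP-D3(BJ)/def2-SVP in the gas phase was 2.6 kcal/mol too low.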